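`[N-:6]=[N+:3]=[O:1].CC(C)N1C(=O)[CH:5]=[CH:8]C1=O`

Two bonds have to be made: O1-C5 forms and N6-C8 forms. No bond is broken outright. The partners are `[N-:6]=[N+:3]=[O:1]`, a chain of three atoms with O1 at one end, N6 at the other and N3 between them, and `CC(C)N1C(=O)[CH:5]=[CH:8]C1=O`, a ring of five atoms as drawn, in which C5 and C8 share a double bond and each carries a carbonyl group as neighbour.

What do the new bonds leave of the old ones? In the product `CC(C)N1C(=O)[C@@H:5]2[O:1][N:3]=[N:6][C@@H:8]2C1=O` the bond C5-C8 drops to a single bond, and so does O1-N3. N3 and N6 are drawn with a double bond on both sides of the equation. C5 and C8 now belong to two rings that share them.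

What shape does the saddle point have? O1, N3, N6, C8 and C5 are the reacting atoms, and at the transition state they form a ring of five atoms. This structure, and the minima on both sides of it, were optimised at B3LYP-D3(BJ)/def2-SVP in the gas phase; every other level here is a single point on those geometries.

How high is the barrier, and from where is it counted? As a convention, barriers are counted from the separated molecules; unless something else is named they are given in electronic energy, in the gas phase, at B3LYP-D3(BJ)/def2-SVP. At the geometry's own level the calculation finds a barrier in electronic energy above the separated molecules at B3LYP-D3(BJ)/def2-SVP in the gas phase that comes to 24.3 kcal/mol. The step then ends with a -3.3 kcal/mol reaction energy in electronic energy between the separate, relaxed molecules of the two sides at B3LYP-D3(BJ)/def2-SVP in the gas phase.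

What does the other basis set with the same functional give? The single points yield a barrier in electronic energy above the separated molecules at B3LYP-D3(BJ)/6-31G(d)//B3LYP-D3(BJ)/def2-SVP in the gas phase that comes to 22.1 kcal/mol. As for the shift, set against B3LYP-D3(BJ)/def2-SVP, B3LYP-D3(BJ)/6-31G(d)//B3LYP-D3(BJ)/def2-SVP lowers the barrier, counted from the separated molecules, by 2.2 kcal/mol, both in electronic energy in the gas phase. The two sides of the equation are separated by a -7.9 kcal/mol reaction energy in electronic energy between the separate, relaxed molecules of the two sides at B3LYP-D3(BJ)/6-31G(d)//B3LYP-D3(BJ)/def2-SVP in the gas phase.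

What does the remaining level give, which differs in both functional and basis set? Here the saddle point stands at a barrier in electronic energy above the separated molecules at PBE0-D3(BJ)/def2-TZVP//B3LYP-D3(BJ)/def2-SVP in the gas phase that comes to 26.7 kcal/mol. For the step as a whole the computed value is a -6.6 kcal/mol reaction energy in electronic energy between the separate, relaxed molecules of the two sides at PBE0-D3(BJ)/def2-TZVP//B3LYP-D3(BJ)/def2-SVP in the gas phase. Against the geometry's own level the shift is this: set against B3LYP-D3(BJ)/def2-SVP, PBE0-D3(BJ)/def2-TZVP//B3LYP-D3(BJ)/def2-SVP raises the barrier, counted from the separated molecules, by 2.3 kcal/mol, both in electronic energy in the gas phase.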